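A dichlorophenyl ring sits on the moving bond, and a chlorophenyl ring sits on the ring atom next to that bond, in each of the two structures taken up here: `[cH:4]1[c:1](-[c:5]2[n:7](c(CCC)c([n:2]2)-c2sc(C(C)(C)C)nn2)-c2ccc(cc2)Cl)[c:3]([Cl:6])cc(Cl)c1`, molecule A, and `c1(c[cH:15][c:9](cc1)-[c:16]1[c:10](-[c:8]2[c:12]([Cl:11])cc(c[cH:13]2)Cl)[n:14]cc(c1)C(NN1CCCCC1)=O)Cl`, molecule B. Each shows a biaryl-type turn through the plane. The dichlorophenyl ring is common to the pair, with its chlorine atoms placed alike, and the partner across the bond is where the drawings part: an imidazole in molecule A, a pyridine in molecule B. Both geometries and energies were produced by the neural network potential OrbMol v2. Away from the bond the decoration differs as well. The imidazole of molecule A carries a propyl chain and a thiadiazole ring capped by a tertiary butyl group, while the pyridine of molecule B carries an amide whose nitrogen is joined to the nitrogen of a piperidine ring.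

Any reading of the motion starts at the flanking atoms, which are the ones that meet during the passage. Of the four atoms beside the axis of molecule A, C4 bears a hydrogen, C3 bears a chlorine, N2 is bare and N7 bears an aryl ring. Going through the plane brings C3 of molecule A past N2 and C4 past N7. The motion can be followed through a single angle. The angle between the two ring planes of molecule A goes from about 65° in the form it leaves to 1° in the transition structure and to about 80° in the form it reaches. At the top of the path the chlorine atom lies in the plane of the imidazole, and one distance then deserves attention. At the saddle point, where C3 of molecule A meets N2, Cl6···N2 is down to 2.87 Å. The potential stands in for ωB97M-V with def2-TZVPD.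

The pyridine case brings a different neighbour to the moving bond, and a second aryl ring enters the account. Around C8-C10 of molecule B, C12 bears a chlorine, C13 bears a hydrogen, C16 bears an aryl ring and N14 is bare. At the transition state C12 of molecule B faces N14 and C13 faces C16. At the transition state the torsion C12-C8-C10-C16 of molecule B comes to 180°. The twist of one ring against the other of molecule B reads 0° in the transition state, against about 70° in the form it leaves and about 70° in the form it reaches. C8-C10 of molecule B reads 1.50 Å at the transition state, against 1.49 Å in the form it leaves and 1.49 Å in the form it reaches. Two contacts mark the opposite edges of the pyridine at that point. On the edge where C12 of molecule B faces N14, the closest contact at the transition state is Cl11···N14 at 2.81 Å. At the transition state, where C13 of molecule B meets C16, H13···C9 is down to 2.15 Å. Atom C9 is the carbon of the chlorophenyl ring, and in the drawing that ring lies directly beside the dichlorophenyl ring on the pyridine. The group joined through C16-C9 of molecule B turns as well.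

With the geometries in hand, the energies can be set side by side. The scale is gas-phase electronic energy, from the starting minimum. A 7.9 kcal/mol barrier for molecule A stands beside a saddle point 13.3 kcal/mol above the start for molecule B. Each barrier comes from one starting conformer only. The end minus the start of molecule A is 0.6 kcal/mol, too little to call one the lower. The end of molecule B lies at 0.2 kcal/mol against the start, which counts as level. The barrier of molecule B is 5.4 kcal/mol higher than that of molecule A. This comparison rests on the pair of saddle points alone. These are different molecules, so a gap in barrier need not come from the axis alone. The partner ring, the flanking atoms and the remote groups all change at once between the two drawings. A single way over the top was computed per molecule, and others may exist.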